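`C=C[CH2:5][NH:7][C:3](C)(C)[CH3:9]`

Which bonds have to be made and broken here: C9-H5, C3-C9, C5-H5? Read them off the reaction as drawn: `C=C[CH2:5][NH:7][C:3](C)(C)[CH3:9]>>C=C/[CH:5]=[NH+:7]/[C-:3](C)C.[CH4:9]`. A carbon-hydrogen bond forms, a carbon-carbon bond breaks, a carbon-hydrogen bond breaks and a carbon-nitrogen single bond becomes a double bond: this pattern the step shares with the other members of its class, steps that start from one molecule, all from two public data sets, all recomputed at one level. Membership goes by the changing bonds and by which of them share an atom, not by what else the molecule bears; the largest member has 10 non-hydrogen atoms.

What is the starting molecule? You are looking at a secondary amine, a single molecule with every atom neutral. N7 carries one hydrogen and joins two carbons, C5 and C3. C5 is a methylene carbon with a vinyl group on it, and H5 is one of its two hydrogens. C3 is the central carbon of a tert-butyl group, and C9 is one of the three methyl carbons on it. Now, what happens to these atoms? C5-H5 breaks, C3-C9 breaks, and C9-H5 is the new bond, which puts H5 on the methyl carbon C9. That carbon, with its four hydrogens, is the methane on the right of the arrow. And the other product? It is one molecule with two formal charges: N7 is drawn with a double bond, one hydrogen and a plus charge, C5 bears one hydrogen and the vinyl group, and C3 bears two methyl groups and a minus charge.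

Measured from the minimum at the reactant end of the path, the two barriers share one level, B3LYP-D3(BJ)/def2-SVP in the gas phase, which also gave geometries and harmonic frequencies; in this class one molecule passes through the saddle point. At absolute zero the vibrations still hold energy, the zero-point energy; its change up to the saddle point corrects the electronic barrier. In electronic energy the barrier is 70.5 kcal/mol, with zero-point energy 65.0 kcal/mol: this step's correction comes to -5.5 kcal/mol. Over 69 counted steps of the class: a median correction of -5.8 kcal/mol, -6.5 kcal/mol to -4.4 kcal/mol for four in five; this step's correction lies inside that range. The rule to carry over: electronic barrier less 5.8 kcal/mol gives the barrier with zero-point energy, within 1.4 kcal/mol for at least four in five counted steps. What the median correction gives here, 64.7 kcal/mol, misses the computed 65.0 kcal/mol by 0.3 kcal/mol: inside the margin. B3LYP-D3(BJ)/def2-SVP puts this step's electronic barrier too low: on the same geometries ωB97M-V/def2-TZVP gives 79.1 kcal/mol.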